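`C[C:6](C)=[CH:9]OC(F)(F)F.C1CC1[C:1](=[O:5])[O:4][OH:3]>>C[C:6]1(C)[C@H:9](OC(F)(F)F)[O:3]1.C1CC1[C:1]([OH:5])=[O:4]`

`C[C:6](C)=[CH:9]C(F)(F)F.C1CC1[C:1](=[O:5])[O:4][OH:3]>>C[C:6]1(C)[C@@H:9](C(F)(F)F)[O:3]1.C1CC1[C:1]([OH:5])=[O:4]`

One class holds both reactions shown: taken from left to right as drawn, either one is an epoxidation of an alkene by a peracid (the Prilezhaev reaction).

One group separates the two reactions: the trifluoromethoxy member has a trifluoromethoxy group on C9, and the trifluoromethyl member has a trifluoromethyl group there. On the left-hand side of each reaction stand two molecules. One is an alkene, with a double bond C6-C9, two methyl groups on C6, and on C9 a hydrogen and the varied group. The other, common to both members, is a peracid: a cyclopropyl ring on C1, which carries the carbonyl oxygen O5 and also O4, with O4 joined to O3 and O3 joined to H3. On the right-hand side stand an epoxide, a three-membered ring of one oxygen and two carbons, and cyclopropanecarboxylic acid. The new bonds, the same in both members, are C6-O3 and C9-O3, which close the ring, and H3-O5. The O3-H3 and O3-O4 bonds are lost. C6-C9 drops to a single bond, C1-O5 drops to a single bond, and O4-C1 rises to a double bond. The varied group stands on C9 on both sides, directly on an atom whose bonds change: attached through its oxygen in the trifluoromethoxy member and through its carbon in the trifluoromethyl member. On the right-hand side, C9 is a ring atom of the epoxide.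

Lower means further towards the negative; at 1.0 kcal/mol or less apart, two reaction energies are too close to call; the reaction energies compared are electronic ones, for the gas phase; the structures of reactants and products were optimised once, at B3LYP-D3(BJ)/def2-SVP, and both levels use them; right-hand side less left-hand side, taken between the separate, relaxed molecules of the two sides: that is either member's reaction energy.

The reaction energies at B3LYP/def2-SVP are -52.6 kcal/mol (the trifluoromethoxy member) and -48.6 kcal/mol (the trifluoromethyl member); the two differ by 4.0 kcal/mol, with the trifluoromethoxy member the lower.

At B3LYP-D3(BJ)/def2-SVP the reaction energy of the trifluoromethoxy member is -52.7 kcal/mol and that of the trifluoromethyl member -48.7 kcal/mol; the two differ by 4.0 kcal/mol, with the trifluoromethoxy member the lower.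

Subtracting the trifluoromethoxy member's reaction energy from the trifluoromethyl member's gives the energy of a formal exchange: the trifluoromethyl member's reaction forwards, the trifluoromethoxy member's backwards.

On going from B3LYP/def2-SVP to B3LYP-D3(BJ)/def2-SVP the reaction energy of the trifluoromethoxy member shifts by -0.1 kcal/mol, the one of the trifluoromethyl member by -0.1 kcal/mol; the difference is +4.0 kcal/mol both times: unchanged to the tenth.

For 570 pairs from 412 reactions of the class, the median shift of a reaction energy is 0.1 kcal/mol in size, the median change of a difference 0.1 kcal/mol; eight in ten differences change by 0.2 kcal/mol or less; 315 pairs can be ranked at B3LYP/def2-SVP, and at B3LYP-D3(BJ)/def2-SVP the ranking is unchanged in 309, reversed in none and lost, as too close, in 6; this pair was itself counted.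

For one more pair from the class, no correction is applied: the difference at B3LYP/def2-SVP is taken over at B3LYP-D3(BJ)/def2-SVP, and eight times out of ten that misses by 0.2 kcal/mol or less; of the 315 ranked pairs the ranking survives in 309; in this class one reaction energy alone shifts no more than a difference changes: 0.1 kcal/mol against 0.1 kcal/mol in the median; agreement between the two settings is counted; the accuracy of either level is a separate matter.

In this pair the difference is the same to the tenth at both settings, within the rule's 0.2 kcal/mol; the trifluoromethoxy member stays the lower member, at B3LYP/def2-SVP and at B3LYP-D3(BJ)/def2-SVP.

How often such an estimate holds was counted on some computed cases of the class; for further cases it may hold less often.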